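`CS[C:7](=[S:4])[O:9][CH2:8][CH2:5]CC#N>>CS[C:7]([SH:4])=[O:9].N#CC[CH:5]=[CH2:8]`

`CS[C:7](=[S:4])[O:9][CH2:8][CH2:5]O[Si](C)(C)C>>CS[C:7]([SH:4])=[O:9].C[Si](C)(C)O[CH:5]=[CH2:8]`

Taken from left to right as drawn, the one reaction is a Chugaev elimination and so is the other.

Both reactions share one reacting framework. On the left-hand side of each stands a single molecule in which C7 carries a methylthio group, a double bond to S4 and a single bond to O9; O9 is joined to the methylene carbon C8, and C8 to C5, which bears H5. The right-hand side of each holds two molecules: one contains C7, S4 and O9, and the other is an alkene containing C5 and C8. The new bond H5-S4 forms, while H5-C5 breaks and C8-O9 breaks. C5-C8 rises to a double bond, O9-C7 rises to a double bond, and C7-S4 drops to a single bond. The one group changed is the substituent on C5: a cyanomethyl group in the cyanomethyl member, a trimethylsiloxy group in the trimethylsiloxy member. On both sides of each reaction this group sits directly on C5, an atom whose bonds change, and on the right-hand side C5 is the substituted alkene carbon. The cyanomethyl group is attached to C5 through its methylene carbon, with the cyano group beyond it; the trimethylsiloxy group is attached to C5 through its oxygen atom, with silicon beyond it.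

The four numbers rest on the structures optimised in the gas phase; two reaction energies within 1.0 kcal/mol of each other are too close to call; otherwise the more negative one is named as the lower; right-hand side less left-hand side, taken between the separate, relaxed molecules of the two sides: that is either member's reaction energy; only the medium changes; the reaction energies stay electronic and at B3LYP-D3(BJ)/def2-SVP. The cyanomethyl member has a reaction energy of 16.0 kcal/mol in the gas phase, the trimethylsiloxy member one of 9.5 kcal/mol; the two differ by 6.5 kcal/mol, with the trimethylsiloxy member the lower. Taken in a conductor-like polarizable continuum model of acetonitrile, the reaction energy is 15.6 kcal/mol in the cyanomethyl member's case and 9.0 kcal/mol in the trimethylsiloxy member's, so that the trimethylsiloxy member lies 6.6 kcal/mol lower. The difference, the trimethylsiloxy member's reaction energy less the cyanomethyl member's, is itself a reaction energy: that of a formal exchange, the trimethylsiloxy member's reaction run forwards and the cyanomethyl member's run backwards. The cyanomethyl member's reaction energy shifts by -0.4 kcal/mol between the gas phase and the conductor-like model of acetonitrile; the trimethylsiloxy member's shifts by -0.5 kcal/mol; with its sign, the difference is -6.5 kcal/mol before and -6.6 kcal/mol after the change, 0.1 kcal/mol apart. Within the class (75 counted pairs from 92 reactions), a reaction energy shifts by 0.9 kcal/mol in the median, a difference by 0.5 kcal/mol (sizes only); eight in ten differences change by 1.0 kcal/mol at most; for the 61 pairs that can be ranked in the gas phase, the ranking in the conductor-like model of acetonitrile is the same in 57, reversed in none and too close to call in 4; this pair is part of that count. If a further pair from the class is to be judged, no correction is applied: the difference in the gas phase is taken over in the conductor-like model of acetonitrile, and eight times out of ten that misses by 1.0 kcal/mol or less; the lower member stays the lower in 57 of 61 pairs that can be ranked; single reaction energies are shifted more, but less than twice as much: 0.9 kcal/mol against 0.5 kcal/mol in the median; agreement between the two settings is counted; the accuracy of the continuum model is a separate matter. This pair's own difference changes by 0.1 kcal/mol between the two settings, within the rule's 1.0 kcal/mol; the trimethylsiloxy member stays the lower member, in the gas phase and in the conductor-like model of acetonitrile.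

How often such an estimate holds was counted on some computed cases of the class; for further cases it may hold less often.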